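As drawn, the reactant `Cl[c:4]1[cH:10][cH:3][cH:7][c:12]([O:11][CH2:2][CH:6]=[CH2:1])[cH:8]1` is an allyl aryl ether. The oxygen O11 sits on ring carbon C12 and carries the three-carbon chain C2, C6, C1, whose terminal methylene end is C1. On either side of C12 stand the ring carbons C7 and C8, each bearing a hydrogen. C8 is also bonded to C4, the carbon that carries the chlorine, so the halogen sits directly next to one of the reacting atoms. In the product `Cl[C:4]1=[CH:10][CH:3]=[CH:7][C:12](=[O:11])[C@@H:8]1[CH2:1][CH:6]=[CH2:2]` the chain has moved onto the ring: C8-C1 forms and O11-C2 breaks. In the drawn product C12-O11 rises to a double bond, and within the chain C2-C6 rises to a double bond while C6-C1 drops to a single bond. The six atoms O11, C2, C6, C1, C8 and C12 close the ring of reacting atoms, and C8 ends as a saturated carbon in a cyclohexadienone.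

A forecaster who saw only these structures classed the step as a sigmatropic shift of the allyl group through a chair-like six-membered arrangement. For the barrier, the forecaster started from the value it held to be typical of the unsubstituted allyl aryl ether and expected the functional to stay near it. The chlorine on C4 was expected to push the barrier somewhat upward, by drawing electron density from a ring framework that the forecaster thought would turn partly positive, and by its closeness to the site of bond formation. For the geometry, the forecaster expected a somewhat dissociative saddle point, with the carbon-oxygen bond stretched and the new carbon-carbon contact still longer than it. Because the dienone product was expected to lie roughly level with the ether or mildly above it, the forecaster placed the transition state as central.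

The calculation was done at B3LYP-D3(BJ)/def2-SVP in the gas phase. At this level the path runs in one stage, and the saddle point, a chair, has a single imaginary frequency of 386i cm-1. Its geometry shows C8-C1 at 2.20 Å and O11-C2 at 2.11 Å at the transition state. These distances may be set beside O11-C2 at 1.42 Å at the reactant end of the path and C8-C1 at 1.57 Å at the product end of the path. How the two bonds share the reaction coordinate is also given: C8-C1 makes up 50% of the motion in the imaginary mode, and O11-C2 makes up 50% of the motion in the imaginary mode. By bond order, C8-C1 has come 39% of the way from its reactant to its product Wiberg bond order at the transition state, whereas O11-C2 has come 68% of the way from its reactant to its product Wiberg bond order. The calculation accordingly gives a mean progress of 54% over the two forming and breaking bonds (by Wiberg bond order), with a synchronicity of 0.73 at the transition state. The charge on the oxygen can be followed as well, from O11 carrying an IAO charge of -0.33 e at the reactant end of the path to O11 carrying an IAO charge of -0.44 e at the transition state.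

On the energies, this level of theory gives a barrier of 32.5 kcal/mol in electronic energy above the minimum at the reactant end of the path and a reaction energy of 9.8 kcal/mol in electronic energy. At this level the dienone lies further above the ether than the forecaster expected.

The verdicts can now be taken item by item. On the energy, the forecast of 32.0 kcal/mol for the barrier in electronic energy came out 0.5 kcal/mol too low, which counts as a hit. On the forming bond, the blind forecast of 2.25 Å for C8-C1 at the transition state came out 0.05 Å too long, which counts as a hit. On the breaking bond, the forecast of 1.95 Å for O11-C2 came out 0.16 Å too short. On the place of the saddle point along the path, the blind forecast that the transition state would be central holds: the transition state is central.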